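The bonds at issue in `CO[C:8]1=[CH:5][C@@H:4](OC)[C:9]1=O>>CO[C:8](/[CH:5]=[CH:4]/OC)=[C:9]=O` are C9-C4, C9-C8, C5-C4 and C8-C5, and these are the four bonds of the ring. Nothing joins two atoms that stood apart in the reactant. The ring is opened at a single link: C9-C4 breaks. The other three bonds stay in place and change their order: C9-C8 rises to a double bond, C5-C4 rises to a double bond, and C8-C5 drops to a single bond.

The drawn reactant shows what each atom brings to this. It is a cyclobutenone, a ring of four carbons with a double bond between C8 and C5 and a carbonyl group at C9. C8 bears a methoxy group, C5 bears one hydrogen, and C4 bears one hydrogen and the second methoxy group. C4 is the one stereocentre, and it is joined to both C5 and C9.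

Atom by atom, the product then reads as follows. C9 keeps two neighbours, its oxygen and C8, and both links are double, so C8, C9 and the oxygen make up a ketene unit. C8 keeps its oxygen, C5 and C9 as neighbours, and its double bond now runs to C9 in place of C5. C5 keeps its hydrogen, and its double bond now runs to C4 in place of C8. C4 keeps its hydrogen and its methoxy group and is now a doubly bonded carbon, so the stereocentre is gone. The double bond between C5 and C4 is drawn trans, with the methoxy group on C4 opposite C8. Each methoxy group stays on its carbon, and every atom of the reactant reappears in the product, so the step is an isomerisation. What remains to ask is how high the saddle point between these two structures stands.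

Each number in a solvent rests on single points at the gas-phase geometries, in electronic energy at B3LYP-D3(BJ)/def2-SVP, and is set against the gas phase; the barrier is counted from the minimum at the reactant end of the path; up to 0.5 kcal/mol counts as about the same. For this ring opening the calculation gives a barrier of 24.7 kcal/mol in the gas phase. Acetonitrile raises the barrier by 0.3 kcal/mol in the conductor-like model and raises it by 0.7 kcal/mol in SMD: the first counts as about the same as in the gas phase. Toluene raises the barrier by 0.2 kcal/mol in the conductor-like model and raises it by 0.7 kcal/mol in SMD: the first counts as about the same as in the gas phase. Between the two solvents in the conductor-like model the barrier differs by 0.1 kcal/mol, which counts as about the same. By charge is meant the IAO charge. The labelled atoms are the ring carbons C4, C5, C8 and C9 as drawn in the reactant, and the bonds that change at them are C9-C4, C9-C8, C5-C4 and C8-C5. The labelled atoms bear 0.11 e less charge, whatever its sign, at the transition state than at the reactant end of the path. Take 100 steps computed alike whose labelled atoms bear over 0.10 e less charge, signs aside, at the transition state: acetonitrile in the conductor-like model lowers the barrier in 31 of them, leaves it about the same in 36 and raises it in 33; this step is among the 36 with about the same barrier; in SMD acetonitrile raises this step's barrier.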